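Notes to self on a pair that differs in one group. Reading the drawings: the hydroxy member is `N/[CH:5]=[C:1](\O)[C:2](=O)[CH2:7]N`, the methyl member is `C/[C:1]([C:2](=O)[CH2:7]N)=[CH:5]\N`. In both, C1 sits in the middle of the reacting atoms, bonded to C5 on one side and to C2 on the other. C5 carries an amino group and a hydrogen. C2 is the carbonyl carbon and carries C7, a methylene with its own amino group. The varied group sits on C1, an atom that neither gains nor loses a neighbour, with a bonding partner of C7 on either side of it.

What has to happen is the same in both drawings. C7-C2 breaks and C7-C5 forms, and C7, C2, C1 and C5 make a ring of four atoms at the transition state. In the product C1-C5 drops to a single bond and C2-C1 rises to a double bond, which leaves a ketene unit on C2. Whole reactions for reference: `N/[CH:5]=[C:1](\O)[C:2](=O)[CH2:7]N>>N[CH:5]([C:1](O)=[C:2]=O)[CH2:7]N` and `C/[C:1]([C:2](=O)[CH2:7]N)=[CH:5]\N>>C[C:1](=[C:2]=O)[CH:5](N)[CH2:7]N`.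

Before any numbers, the view from the structures alone. The forecaster reasoned that the hydroxy group on C1 stabilises its reactant through conjugation with the double bond and, mistakenly, with the carbonyl group, which is only cross-conjugated with the hydroxy group. It reasoned that part of this stabilisation would be given up at the transition state. The forecaster thought a hydroxy group would be unwelcome next to a ketene in the product, so that the product side would offer no relief. The methyl group was expected to do neither of these things, and its weak donation should help the central carbon a bit. The forecaster concluded that the methyl member would have the lower barrier by a few units of energy.

Convention for the energies: what follows is electronic energy at B3LYP-D3/TZVP in the gas phase wherever nothing else is named, with each barrier counted from the reactant as the data set optimised it on its own. The energies are the RGD1 data set's own, at B3LYP-D3/TZVP; the set assigned each saddle point to its reaction with a trained classifier and reports no path followed from any of them at a DFT level; bond orders and charges are ours, at B3LYP-D3(BJ)/def2-SVP on the data set's geometries.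

On the two barriers: the blind forecast that the methyl member would have the lower barrier holds: the barrier in electronic energy at B3LYP-D3/TZVP in the gas phase (above the reactant as the data set optimised it on its own) for the hydroxy member, 79.3 kcal/mol, is higher than that for the methyl member, 71.6 kcal/mol. From one member to the other, the calculation gives this difference: the barrier in electronic energy at B3LYP-D3/TZVP in the gas phase (above the reactant as the data set optimised it on its own) of the hydroxy member lies 7.7 kcal/mol above that of the methyl member. On the size of the gap: the blind forecast of 4.0 kcal/mol for the gap by which the methyl member would lie below the other, both barriers taken in electronic energy at B3LYP-D3/TZVP in the gas phase (above the reactant as the data set optimised it on its own), came out 3.7 kcal/mol too small.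

Now the two saddle points side by side. For the bond measures, bond orders are Wiberg bond orders in the IAO basis, at B3LYP-D3(BJ)/def2-SVP on the data set's geometries. On the position of each, the calculation finds that the transition state is central in both members. For C7-C2 and C7-C5 the calculation finds that the two members are about the same in the mean share of their change in bond order that the two forming and breaking bonds have made, the share of its change in bond order that C7-C5 has made, the share of its change in bond order that C7-C2 has made and the synchronicity, all at the transition state.

That leaves the product side, where the reaction energy in electronic energy at B3LYP-D3/TZVP in the gas phase (between the molecules of the two sides, each as the data set optimised it on its own) for the hydroxy member, 28.9 kcal/mol, is higher than that for the methyl member, 18.1 kcal/mol.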